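Question: on one set of optimised structures, how high is the barrier of the step below at each level of theory, and what is its reaction energy?

In `N#C[C:3]1=[CH:1]CCCC1.FC(F)(F)[C:8](=[O:7])[O:6][OH:4]>>N#C[C@:3]12CCCC[C@H:1]1[O:4]2.FC(F)(F)[C:8]([OH:7])=[O:6]`, the cyano group sits on C3, one end of the ring double bond, while C1 at the other end carries a hydrogen and a ring methylene. In the other reactant, O4 carries H4 and is joined to O6, and O6 is joined to C8, which also bears O7 and the trifluoromethyl group.

The step drawn here, read from left to right, is an epoxidation of an alkene by a peracid (the Prilezhaev reaction).

Reading across the arrow, C3-O4 and C1-O4 form, so a three-membered ring closes. O4-O6 and O4-H4 break, and H4-O7 forms. C3-C1 drops to a single bond, C8-O7 drops to a single bond, and O6-C8 rises to a double bond.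

The saddle point and the minima on both sides were optimised at B3LYP-D3(BJ)/def2-SVP, and each other level named below is a single point on those structures. How high is that saddle point? What does the reaction energy come to? And how far apart do the levels stand on each?

Energies are given in electronic energy at B3LYP-D3(BJ)/def2-SVP in the gas phase and a barrier is counted from the separated molecules, unless something else is named.

For the passage of O4 onto the ring double bond, the calculation finds an 8.6 kcal/mol barrier above the separated molecules, in electronic energy at B3LYP-D3(BJ)/def2-SVP in the gas phase. Between the two sides of the arrow stands a reaction energy that comes to -47.9 kcal/mol between the separate, relaxed molecules of the two sides, in electronic energy at B3LYP-D3(BJ)/def2-SVP in the gas phase.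

Two of the remaining levels differ from the geometry's own in the basis set alone. The first of them yields a 7.7 kcal/mol barrier above the separated molecules, in electronic energy at B3LYP-D3(BJ)/6-31G(d)//B3LYP-D3(BJ)/def2-SVP in the gas phase. For the whole step it has a reaction energy that comes to -45.3 kcal/mol between the separate, relaxed molecules of the two sides, in electronic energy at B3LYP-D3(BJ)/6-31G(d)//B3LYP-D3(BJ)/def2-SVP in the gas phase. With B3LYP-D3(BJ)/def2-SVP as the reference, B3LYP-D3(BJ)/6-31G(d)//B3LYP-D3(BJ)/def2-SVP moves the barrier, counted from the separated molecules, by no more than 0.9 kcal/mol, in electronic energy in the gas phase: the two values count as about the same.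

The second of them yields a 10.3 kcal/mol barrier above the separated molecules, in electronic energy at B3LYP-D3(BJ)/def2-TZVP//B3LYP-D3(BJ)/def2-SVP in the gas phase. Its figure for the whole step is a reaction energy that comes to -44.5 kcal/mol between the separate, relaxed molecules of the two sides, in electronic energy at B3LYP-D3(BJ)/def2-TZVP//B3LYP-D3(BJ)/def2-SVP in the gas phase. With B3LYP-D3(BJ)/def2-SVP as the reference, B3LYP-D3(BJ)/def2-TZVP//B3LYP-D3(BJ)/def2-SVP gives a barrier, counted from the separated molecules, that is 1.7 kcal/mol higher, in electronic energy in the gas phase.

What do levels with other functionals give, each on a basis set already met? The next level in the series has a 12.6 kcal/mol barrier above the separated molecules, in electronic energy at PBE0-D3(BJ)/def2-SVP//B3LYP-D3(BJ)/def2-SVP in the gas phase. Across the whole step it has a reaction energy that comes to -53.0 kcal/mol between the separate, relaxed molecules of the two sides, in electronic energy at PBE0-D3(BJ)/def2-SVP//B3LYP-D3(BJ)/def2-SVP in the gas phase. With B3LYP-D3(BJ)/def2-SVP as the reference, PBE0-D3(BJ)/def2-SVP//B3LYP-D3(BJ)/def2-SVP gives a barrier, counted from the separated molecules, that is 4.0 kcal/mol higher, in electronic energy in the gas phase.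

Another level follows, with a 22.8 kcal/mol barrier above the separated molecules, in electronic energy at M06-2X/6-31G(d)//B3LYP-D3(BJ)/def2-SVP in the gas phase. Beside it stands a reaction energy that comes to -53.7 kcal/mol between the separate, relaxed molecules of the two sides, in electronic energy at M06-2X/6-31G(d)//B3LYP-D3(BJ)/def2-SVP in the gas phase. With B3LYP-D3(BJ)/def2-SVP as the reference, M06-2X/6-31G(d)//B3LYP-D3(BJ)/def2-SVP gives a barrier, counted from the separated molecules, that is 14.2 kcal/mol higher, in electronic energy in the gas phase.

The last level in the series yields a 20.9 kcal/mol barrier above the separated molecules, in electronic energy at ωB97X-D/def2-TZVP//B3LYP-D3(BJ)/def2-SVP in the gas phase. For the whole step it has a reaction energy that comes to -50.4 kcal/mol between the separate, relaxed molecules of the two sides, in electronic energy at ωB97X-D/def2-TZVP//B3LYP-D3(BJ)/def2-SVP in the gas phase. With B3LYP-D3(BJ)/def2-SVP as the reference, ωB97X-D/def2-TZVP//B3LYP-D3(BJ)/def2-SVP gives a barrier, counted from the separated molecules, that is 12.3 kcal/mol higher, in electronic energy in the gas phase.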